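`C[C+]([CH:6]=[CH2:7])[C:1](C(C)(C)C)=[CH2:3]`

Which bonds between C1, C3, C6 and C7 have to change in `C[C+]([CH:6]=[CH2:7])[C:1](C(C)(C)C)=[CH2:3]>>CC1=[C:1](C(C)(C)C)[CH2:3][CH2:7][CH+:6]1`?

The step drawn here, read from left to right, is a 4 pi electrocyclic ring closure of a pentadienyl cation.

One bond forms, C7-C3, and it joins the two methylene ends of the chain. No bond breaks. C7-C6 drops to a single bond, and C1-C3 drops to a single bond.

What is the reactant? It is an open-chain cation of carbon and hydrogen, and it holds no ring. The formal positive charge stands on an unlabelled carbon, which bears three groups. These are a methyl group, a vinyl group made of C6 and C7 and attached through C6, and an alkene unit made of C1 and C3 and attached through C1.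

What sits at the reacting atoms? C3 and C7 are terminal carbons, each with two hydrogens and free of substituents. C6 bears one hydrogen. C1 bears no hydrogen, and its substituent is the tert-butyl group. The methyl group stands on the cation carbon, between C1 and C6, away from the atoms of the new bond.

What is new in the product? A five-membered carbon ring has closed, made of C1, C3, C7, C6 and the carbon with the methyl group. C3 and C7 are now neighbouring ring methylene groups. A double bond joins C1, with its tert-butyl group, to the carbon with the methyl group. The formal positive charge stands on C6, which bears its one hydrogen.

Counted from the reactant at its lowest located minimum: electronic energies, gas phase, geometries from B3LYP-D3(BJ)/def2-SVP throughout. At B3LYP-D3(BJ)/def2-SVP this step's barrier is 4.6 kcal/mol, at ωB97M-V/def2-TZVP 4.2 kcal/mol: a move by -0.4 kcal/mol. For that change the class's median is -2.1 kcal/mol over 87 steps computed alike; eight of ten lie between -4.3 kcal/mol and -0.3 kcal/mol; this step lies inside that span. What to allow for on a next step of this class computed alike: 2.2 kcal/mol around the barrier at B3LYP-D3(BJ)/def2-SVP with the class's median added, as in eight of ten or more of these steps. This step's own sum, 2.5 kcal/mol, misses its barrier at ωB97M-V/def2-TZVP by 1.7 kcal/mol: within the allowance; with nothing added the two barriers lie 0.4 kcal/mol apart; this step is itself among the 87 steps counted.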